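`Cc1n[c:6]([CH3:3])[c:4](-[c:7]2[c:1](/C=C/C(=O)c3cc(Br)ccc3O)cn(-c3ccc(F)cc3)[n:5]2)[s:2]1`
`Cc1cn2c(s1)[n:9][c:15](-[c:11]1[n:10]3[cH:12]csc3n[c:14]1C)[c:13]2/[CH:8]=C1\C(=O)Nc2cc(Cl)ccc21`

Rings first. A thiazole ring is joined through the single bond C4-C7 to a pyrazole ring in `Cc1n[c:6]([CH3:3])[c:4](-[c:7]2[c:1](/C=C/C(=O)c3cc(Br)ccc3O)cn(-c3ccc(F)cc3)[n:5]2)[s:2]1`, molecule A. The thiazole has a second methyl group on the carbon between its sulfur and nitrogen. The pyrazole carries a fluorophenyl group on one ring nitrogen, and C1 holds an enone chain ending in a phenyl ring with bromine and hydroxyl groups. The second drawing has two fused ring pairs, each an imidazole sharing an edge with a thiazole, and C15-C11 joins the two imidazoles in `Cc1cn2c(s1)[n:9][c:15](-[c:11]1[n:10]3[cH:12]csc3n[c:14]1C)[c:13]2/[CH:8]=C1\C(=O)Nc2cc(Cl)ccc21`, molecule B. At C13, a chain carbon is double-bonded to a chlorine-bearing oxindole. The thiazole in the half holding C15 also carries a methyl group.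

The step, each time, is a biaryl-type turn through the plane. Here is what is alike at the moving part: each axis is a single bond between two aromatic five-membered rings, with a methyl group on one ring and an unsaturated chain on the other. Here is what differs: S2 flanks the axis in molecule A, whereas all four flanking ring atoms in molecule B are carbon or nitrogen, and N10 is shared between two rings. The origin of the energies and structures is OrbMol v2 (a neural network potential). I'll take molecule A first, reading it from the flanking atoms to the turn.

Around C4-C7 of molecule A, S2 is bare, C6 bears a methyl group, N5 is bare and C1 bears an alkene or imine carbon. In the flat form of molecule A C6 lines up with N5, and S2 with C1. Before the turn the twist of one ring against the other of molecule A is about 45°, at the transition state 7°, after the turn about 50°. H3 is one hydrogen of the methyl group on C6. At the saddle point, where C6 of molecule A meets N5, H3···N5 is down to 2.62 Å. The measure is gas-phase electronic energy, from the starting minimum. The turn costs a barrier of 1.4 kcal/mol for molecule A. Each barrier comes from one starting conformer only. End minus start of molecule A is 0.1 kcal/mol, too little to call one the lower. The potential approximates ωB97M-V with def2-TZVPD.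

Now for molecule B, read in the same order. Around C15-C11 of molecule B, N9 is bare, C13 bears an alkene or imine carbon, N10 belongs to a fused ring and C14 bears a methyl group. At the saddle point C13 of molecule B faces N10 and N9 faces C14. The angle between the two ring planes of molecule B is about 40° before the turn, 17° in the transition state and about 55° after the turn. H8 sits on the chain carbon attached to C13, and H12 sits on the ring carbon bonded to N10. On the edge where C13 of molecule B faces N10, the closest contact at the transition state is H8···H12 at 1.81 Å. The turn takes a climb of 8.8 kcal/mol to the saddle point for molecule B. The step of molecule B ends 2.1 kcal/mol above its start.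

Which axis costs more to turn? Molecule B has the higher barrier, 7.4 kcal/mol above that of molecule A. Keep the chain-bearing edge in view when reading that gap: S2 sits there in molecule A, N10 in molecule B. These are different molecules, so a gap in barrier need not come from the axis alone. Away from the axis, one drawing ends in a substituted phenyl ketone and the other in an oxindole, and only molecule B has fused rings. Each molecule has a single computed transition state here, and others may exist.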